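`C[N+:9](=[CH2:6])[N-:7]C(=O)C(F)(F)F.COC(=O)[CH:3]=[CH2:2]>>COC(=O)[C@H:3]1[CH2:6][N:9](C)[N:7](C(=O)C(F)(F)F)[CH2:2]1`

`C[N+:9](=[CH2:6])[N-:7]C(=O)C(F)(F)F.CC(=O)O[CH:3]=[CH2:2]>>CC(=O)O[C@@H:3]1[CH2:6][N:9](C)[N:7](C(=O)C(F)(F)F)[CH2:2]1`

The two reactions shown share their class: either one, taken from left to right as drawn, is a 1,3-dipolar cycloaddition of an azomethine imine to an alkene.

The single change between the two structures is the group on C3: the methoxycarbonyl member has a methoxycarbonyl group there, joined through its carbonyl carbon, and the acetoxy member has an acetoxy group, joined through its single-bonded oxygen. On the left of each arrow stand two separate molecules. One is the azomethine imine, common to both members: the methylene carbon C6 is double-bonded to N9, which carries a methyl group and a formal positive charge, and N9 is bonded to N7, which carries a trifluoroacetyl group and a formal negative charge. The other is the alkene, with C3 double-bonded to the methylene end C2. The right of each arrow holds one neutral molecule with a five-membered ring. That ring reads C3, C6, N9, N7, C2 and back to C3. Two bonds are new: C6-C3 and N7-C2. C6-N9 drops to a single bond, and C3-C2 drops to a single bond, so the double bonds between those atoms are gone, and the formal charges on N9 and N7 with them. The changed group sits directly on C3, an atom whose bonds change. On the left it is attached to an alkene carbon; on the right, to a ring carbon bonded to C6 and C2.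

One definition serves both members: right-hand side less left-hand side, taken between the separate, relaxed molecules of the two sides; neither the kind of energy nor the level changes: each number is an electronic reaction energy at B3LYP-D3(BJ)/def2-SVP; structures are not part of the comparison: reactants and products are the gas-phase ones in both media; lower means more negative or less positive, and a lower member is named only where the two differ by more than 1.0 kcal/mol.

For the reaction energy in the gas phase the calculation returns -45.2 kcal/mol for the methoxycarbonyl member and -46.0 kcal/mol for the acetoxy member, 0.8 kcal/mol from each other: no lower member is named.

In a conductor-like polarizable continuum model of toluene, -42.6 kcal/mol is computed as the reaction energy of the methoxycarbonyl member, -43.7 kcal/mol as that of the acetoxy member; the difference comes to 1.1 kcal/mol, and the lower value belongs to the acetoxy member.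

On paper, the acetoxy member's reaction forwards and the methoxycarbonyl member's backwards add up to an exchange, whose energy is the acetoxy member's reaction energy less the methoxycarbonyl member's.

The shifts from the gas phase to the conductor-like model of toluene are +2.6 kcal/mol (the methoxycarbonyl member) and +2.3 kcal/mol (the acetoxy member); the difference was -0.8 kcal/mol and becomes -1.1 kcal/mol: a change of 0.3 kcal/mol.

The count for this class covers 288 pairs built from 303 reactions: 0.4 kcal/mol is the median size of a difference's change, 2.9 kcal/mol that of a reaction energy's shift; in eight pairs out of ten the change is 0.8 kcal/mol or less; ranking is possible in the gas phase for 200 pairs: in the conductor-like model of toluene the ranking comes out the same in 184, opposite in none, too close to call in 16; the pairs counted for the class include this pair.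

If a pair is a new one of this class, the difference in the gas phase is kept as the estimate in the conductor-like model of toluene, with 0.8 kcal/mol either way covering eight cases out of ten; the ranking is kept in 184 of 200 ranked pairs; single reaction energies are shifted at least twice as much, 2.9 kcal/mol against 0.4 kcal/mol in the median; the accuracy of the continuum model is not what these counts test.

For this pair the rule is off by 0.3 kcal/mol, a miss within the 0.8 kcal/mol that covers eight pairs in ten; no ranking can be given in the gas phase; in the conductor-like model of toluene the acetoxy member is the lower.

How often such an estimate holds was counted on some computed cases of the class; for further cases it may hold less often.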